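How far along its path does the saddle point of this boron adduct of a ketone lie, and does that go with the others of its class?

Let us take it slowly and begin with the drawing itself, `C[C:4](C1CCC1)=[O+:7][BH3-:1]>>C[C@H:4](C1CCC1)[O:7][BH2:1]`. On the left, C4 carries a methyl group and a cyclobutyl group, and a double bond joins it to O7. The cyclobutyl group is a ring of four carbons, and it is attached through one of them. O7 carries a positive formal charge and has boron as its other neighbour. That boron, B1, carries a negative formal charge and three hydrogens, and one of those hydrogens is named H1. So the left side is a ketone with a borane attached at its oxygen.

The step drawn here, read from left to right, is a hydride shift from boron to carbon in the Lewis adduct of a borane and a carbonyl compound.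

Now let us go through the step atom by atom. On the left, B1 and C4 are both bonded to O7, so H1 moves between two neighbours of one oxygen. H1-C4 forms and B1-H1 breaks. That makes one bond formed and one bond broken. C4-O7 drops to a single bond. B1-O7 is drawn as a single bond on both sides.

Count the neighbours next, as that is the quickest check on any drawing. C4 has three neighbours on the left and four on the right: the methyl carbon, the ring carbon, O7 and the former H1. These four are all different, so C4 is a stereocentre on the right, and it is drawn with one definite configuration. B1 goes the other way, from four neighbours on the left to three on the right: two hydrogens and O7. The two formal charges of the left side are gone on the right, where O7 sits between C4 and B1 as a neutral oxygen. The methyl group and the cyclobutyl group stay as they were drawn, on C4, from one side of the arrow to the other.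

Counted from the minimum at the reactant end of the path, the energies are electronic, at B3LYP-D3(BJ)/def2-SVP in the gas phase; how far a bond has come is measured by the share made of its change in Wiberg bond order from end to end of the path. 16.4 kcal/mol is the barrier, -31.7 kcal/mol the reaction energy. The saddle point in numbers: H1-C4 2.16 Å (bond order 0.04) and B1-H1 1.24 Å (bond order 0.91). 4%: so far, on the mean, the two forming and breaking bonds have come at the saddle point; over 85 steps of the class, computed alike, the median is 10%, and the middle eight tenths run from 4% to 14%: this step lies at the lower edge of that span, within a point of its end. Halved at the median of their reaction energies, -37.5 kcal/mol, these steps show a median of 12% at the saddle points of the more downhill half and of 10% in the other half: 2 points apart, the more downhill half the further along, but step by step the tie is weak (a correlation of -0.16 between reaction energy and progress; short of -0.50): in this class the two halves do not part clearly; this step is of the less downhill half. Beside two other classes computed alike, from the most downhill on, each with its median reaction energy and the median of how far the bonds have come at its saddle points: this step's class, 85 steps: -37.5 kcal/mol, 10%; a [2,3]-sigmatropic rearrangement of an allylic sulfoxide or selenoxide (the Mislow-Evans type), 43 steps: -10.6 kcal/mol, 45%; a loss of carbon monoxide from a pyrrole-2,3-dione to an imidoylketene, 128 steps: +37.8 kcal/mol, 74%. Eight of ten or more of the steps of this step's class keep within 6 points of its median; allow for as much on a next step of the class. At the more reliable ωB97M-V/def2-TZVP the median reaction energy for the [2,3]-sigmatropic rearrangement of an allylic sulfoxide or selenoxide would be about -2 kcal/mol in place of -10.6 kcal/mol. At ωB97M-V/def2-TZVP the median reaction energy for the loss of carbon monoxide from a pyrrole-2,3-dione to an imidoylketene would be about +29 kcal/mol in place of +37.8 kcal/mol. In solution an allylic sulfoxide is as a rule more stable than its sulfenate, so that rearrangement usually runs slightly uphill.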